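On seeing `C[C@@H:3]([OH:4])[C@@H:5](N)[O:9]O` beside `C[C@H:3]([O:9]O)[C@H:5](N)[OH:4]`, the forecaster thought of two oxygen groups trading places across one carbon-carbon bond. The drawn structures show that much directly. O4 belongs to the hydroxyl group on C3, and O9 is the inner oxygen of the hydroperoxy group on C5, the carbon that also bears the amino group. C5-O4 forms and C3-O9 forms, while C5-O9 breaks and C3-O4 breaks. No bond to hydrogen changes and the carbon chain stays as it is.

The forecaster pictured a transition state in which both oxygens would bridge both carbons. It reasoned that the carbons would have to pass through a state with positive character while the oxygens stretched away from their original partners, so the barrier should be beyond thermal reach. The forecaster argued that the amino group would support a positive C5, so the bonds to C5 should lengthen further than those to C3. It thought that O9 would bind both carbons less firmly than O4 would. The forecaster concluded that C3-O9 should come out shorter than C5-O9 at the saddle point. The forecaster judged that the swap would carry hardly any driving force, and that the bridged geometry would look symmetric, so the transition state should be central.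

The geometry comes next. The reacting atoms C3, O4, C5 and O9 form a ring of four atoms at the saddle point, which is characterised by a single imaginary frequency of 697i cm-1. At the start of the path, the optimised structure has C5-O9 measuring 1.43 Å at the reactant end of the path and C3-O4 measuring 1.41 Å. For the new bond of the hydroperoxy oxygen, the saddle point shows C3-O9 measuring 2.03 Å at the transition state. On that distance, the forecast of 1.93 Å for C3-O9 was 0.10 Å too short, which counts as a hit. The old bond of the same oxygen appears as C5-O9 measuring 2.26 Å. The forecast of 2.03 Å for C5-O9 was 0.23 Å too short. The hydroxyl oxygen sits between its two carbons with C5-O4 measuring 2.00 Å and C3-O4 measuring 1.85 Å.

How high does this four-membered arrangement lie? For every energy that follows, the level is M06-2X/def2-TZVP//B3LYP-D3(BJ)/def2-SVP in the gas phase and the energies are given in electronic energy, unless something else is named; a barrier is counted from the minimum at the reactant end of the path. The two ends of the path are separated by a reaction energy in electronic energy between the minima at the two ends of the path at M06-2X/def2-TZVP//B3LYP-D3(BJ)/def2-SVP in the gas phase that comes to 0.5 kcal/mol. The geometry level itself yields a barrier in electronic energy above the minimum at the reactant end of the path at B3LYP-D3(BJ)/def2-SVP in the gas phase that comes to 70.6 kcal/mol. A second functional on the same geometries leads to a barrier in electronic energy above the minimum at the reactant end of the path at ωB97M-V/def2-TZVP//B3LYP-D3(BJ)/def2-SVP in the gas phase that comes to 73.7 kcal/mol. The reference treatment of this discussion returns a barrier in electronic energy above the minimum at the reactant end of the path at M06-2X/def2-TZVP//B3LYP-D3(BJ)/def2-SVP in the gas phase that comes to 78.8 kcal/mol. With respect to that height, the blind forecast of 55.0 kcal/mol for the barrier in electronic energy above the minimum at the reactant end of the path at M06-2X/def2-TZVP//B3LYP-D3(BJ)/def2-SVP in the gas phase was 23.8 kcal/mol too low.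

What remains is the place of the saddle point between the two minima, which is read from bond orders. Here charges are IAO charges and bond orders are Wiberg bond orders in the IAO basis, at B3LYP-D3(BJ)/def2-SVP. Among the breaking bonds, C5-O9 has covered 87% of the way to its product bond order at the transition state, and C3-O4 has covered 56% of the way to its product bond order. Among the forming bonds, C5-O4 has covered 30% of the way to its product bond order, and C3-O9 has covered 32% of the way to its product bond order. Over the whole set, the four forming and breaking bonds have made 51% of their change in bond order on average. The spread among them is expressed as a synchronicity of 0.74 at the transition state. Concerning position, the blind forecast that the transition state would be central holds: the saddle point is central.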